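`[RhH:3]<-1(<-[P](C(C)C)(C(C)C)C(C)C)(<-[CH:5](CC2C(=O)c3c(cccc3)C2=O)=[CH2:2]1)(<-[C-:4]#[O+])<-[C-]#[O+]>>[Rh:3](<-[C-]#[O+])(<-[C-:4]#[O+])(<-[P](C(C)C)(C(C)C)C(C)C)[C@H:5]([CH3:2])CC1C(c2c(C1=O)cccc2)=O`

We begin at the far end of this drawing, at the benzene ring fused to a ring that holds a pair of ketones. From the carbon between those ketones we step along one methylene to C5, whose alkene partner is the terminal C2, and that pair leads us to Rh3, which also carries H3. Arrows mark atoms through which ligands lend electrons to the metal, and neighbouring carbons with arrows are held side-on as one unit. At the start Rh3 carries triisopropylphosphine and two carbon monoxide ligands. The alkene starts turned across the bond from Rh3 to H3 and must line up on the way. The drawing shows an insertion of an alkene into a rhodium-hydrogen bond that gives the branched alkyl. As drawn, C2-H3 forms, and Rh3-H3 and Rh3-C2 break. The origin of energies and coordinates is the neural network potential OrbMol v2.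

The forecaster saw the drawing, the type of step and a note on the start, and no number. It reasoned that the alkene first had to rotate about its hold on the metal, adding to the cost of the hydrogen shift, and it pictured a saddle point with Rh3, C5, C2 and H3 at the corners of a ring. The carbon monoxide ligands, pulling electron density away, seemed to ease the hydride transfer, while the electron-rich phosphine stayed attached and its isopropyl groups opposed this branched path, with C5 carrying the chain and ending up on the metal beside them. That pointed to a moderate barrier, somewhat above that of a simple unhindered alkene. For the product it weighed the new carbon-hydrogen and metal-carbon sigma bonds against the lost metal-hydrogen bond, the alkene's pi bond and its hold on the metal, and with crowding at C5 it judged the step slightly downhill. Hydride migrations, it reasoned, tend to have early saddle points that keep the hydrogen on the metal, with Rh3-H3 stretched only slightly and C2-H3 still long.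

Now the calculation, and we follow the hydrogen first. Rh3-H3 passes from 1.56 Å in the first minimum to 1.62 Å at the saddle point. The guess of 1.64 Å for Rh3-H3 at the saddle point came out 0.02 Å too long. C2-H3 goes from 1.58 Å at the saddle to 1.09 Å in the second minimum. The guess for C2-H3 in the transition state, 1.72 Å, proved 0.14 Å too long. Around the metal we read the rest of the saddle point. At the saddle point Rh3-C2 comes to 2.26 Å, and at the transition state Rh3-C5 reads 2.15 Å. At the saddle point the angle Rh3-H3-C2 comes to 89°. C5-C2 reads 1.43 Å in the transition structure, against 1.39 Å in the first minimum and 1.54 Å in the second minimum. Rh3-C4 is 1.93 Å in the first minimum and 1.96 Å at the saddle. OrbMol v2 imitates ωB97M-V/def2-TZVPD; a small network trained at that level on like steps corrected the electronic energies. We now put the points on one scale. The measure is gas-phase electronic energy, from the starting minimum. Our step carries a 13.8 kcal/mol barrier. A single initial conformer lies behind the barrier. The guess of 13.0 kcal/mol for the barrier came out 0.8 kcal/mol too low. The second minimum faces a barrier of 19.8 kcal/mol for the way back. Counted from the start, the final form is 6.0 kcal/mol lower. On the end minus the start the forecaster gave -2.0 kcal/mol, which is 4.0 kcal/mol too high. We keep the limits of these numbers on the board. Zero-point energy is not part of the electronic energies, while a hydrogen moves in this step. Forms with the ligands rearranged were not computed. The remaining steps of the cycle were left out.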